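Start with what sits on the reacting atoms in `[CH3:5][OH:9].CC(C)C[N:2]=[CH2:4]>>[CH2:5]=[O:9].CC(C)C[NH:2][CH3:4]`. In the alcohol, C5 carries O9 and three hydrogens, one of them H5, and O9 carries H9. In the imine, C4 is a methylene end double-bonded to N2, and N2 carries the isobutyl group. Two bonds form, H5-C4 and H9-N2, and two break, H5-C5 and O9-H9. C4-N2 drops to a single bond and C5-O9 rises to a double bond.

As drawn, from left to right, this step is an uncatalysed transfer of two hydrogens from an alcohol to an imine.

The forecaster pictured H9 moving as a proton to N2 and H5 moving as a hydride to C4 in one passage. It reasoned that no catalyst or solvent would be there to help. It argued that both hydrogens would have to be bent into position at once. The forecaster thought the hydride would leave a carbon activated only by the hydroxyl oxygen, and that this departure would be poorly stabilised. For the reaction energy, the forecaster reasoned in two halves. Taking two hydrogens off the alcohol should cost energy, and adding them across the imine should pay back a comparable amount. The forecaster concluded that the two halves would nearly cancel.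

Now for the height of the step. Unless something else is named, an energy here is an electronic energy at ωB97M-V/def2-TZVP on geometries from B3LYP-D3(BJ)/def2-SVP in the gas phase, and a barrier is counted from the separated molecules. The calculation finds a barrier of 29.4 kcal/mol in electronic energy above the separated molecules at ωB97M-V/def2-TZVP//B3LYP-D3(BJ)/def2-SVP in the gas phase. The blind forecast of 38.0 kcal/mol for the barrier in electronic energy above the separated molecules at ωB97M-V/def2-TZVP//B3LYP-D3(BJ)/def2-SVP in the gas phase lies 8.6 kcal/mol over the calculated value.

A chemist planning a reaction will ask which kind of energy to read. Zero-point energy brings a barrier of 28.0 kcal/mol in electronic energy with zero-point energy above the separated molecules at ωB97M-V/def2-TZVP//B3LYP-D3(BJ)/def2-SVP in the gas phase. Enthalpy gives a barrier of 26.8 kcal/mol in enthalpy above the separated molecules at ωB97M-V/def2-TZVP//B3LYP-D3(BJ)/def2-SVP in the gas phase. The free energy comes out as a barrier of 39.7 kcal/mol in free energy (harmonic, 1 atm) above the separated molecules at ωB97M-V/def2-TZVP//B3LYP-D3(BJ)/def2-SVP in the gas phase. Treating the low modes differently yields a barrier of 40.1 kcal/mol in free energy (low modes after Grimme, 1 atm) above the separated molecules at ωB97M-V/def2-TZVP//B3LYP-D3(BJ)/def2-SVP in the gas phase.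

A dissolved molecule takes as its standard state a concentration of a mole per litre, whereas a gas takes a pressure of an atmosphere. On the concentration footing the harmonic treatment has a barrier of 37.8 kcal/mol in free energy (harmonic, 1 M) above the separated molecules at ωB97M-V/def2-TZVP//B3LYP-D3(BJ)/def2-SVP in the gas phase. The low-mode treatment has a barrier of 38.2 kcal/mol in free energy (low modes after Grimme, 1 M) above the separated molecules at ωB97M-V/def2-TZVP//B3LYP-D3(BJ)/def2-SVP in the gas phase.

All of these count from the separated molecules. The calculation also has a barrier of 37.6 kcal/mol in electronic energy above the complex of the two partners at ωB97M-V/def2-TZVP//B3LYP-D3(BJ)/def2-SVP in the gas phase. The same start yields a barrier of 37.4 kcal/mol in free energy (harmonic, 1 M) above the complex of the two partners at ωB97M-V/def2-TZVP//B3LYP-D3(BJ)/def2-SVP in the gas phase.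

The gap between the two zeros can also be read at the geometry level. Counted from the complex of the two partners the barrier in electronic energy at B3LYP-D3(BJ)/def2-SVP in the gas phase is 12.8 kcal/mol higher than counted from the separated molecules. Keep basis-set superposition in mind: with a double-zeta basis, partners that sit close use each other's basis functions, so the complex and the saddle point both come out a few kcal/mol too low relative to the separated molecules.

Last comes where the step leads. The two ends show a reaction energy in electronic energy between the minima at the two ends of the path at ωB97M-V/def2-TZVP//B3LYP-D3(BJ)/def2-SVP in the gas phase that comes to 2.5 kcal/mol. The same ends also show a reaction energy in electronic energy between the minima at the two ends of the path at B3LYP-D3(BJ)/def2-SVP in the gas phase that comes to 2.6 kcal/mol. The separated molecules show a reaction energy in electronic energy between the separate, relaxed molecules of the two sides at ωB97M-V/def2-TZVP//B3LYP-D3(BJ)/def2-SVP in the gas phase that comes to -2.2 kcal/mol. The blind forecast of 1.0 kcal/mol for the reaction energy in electronic energy between the separate, relaxed molecules of the two sides at ωB97M-V/def2-TZVP//B3LYP-D3(BJ)/def2-SVP in the gas phase lies 3.2 kcal/mol over the calculated value.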